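I look at the reacting atoms in `Clc1ccc(C[C:7]#[CH:3])cc1.Cl[B:2](Cl)[Cl:1]>>Clc1ccc(C/[C:7](=[CH:3]/[B:2](Cl)Cl)[Cl:1])cc1`. C3 is the terminal alkyne carbon and carries one hydrogen. C7 is the inner alkyne carbon and carries a methylene group, which links it to a benzene ring with a chlorine para to that link. B2 carries three chlorines, and one of them is Cl1. On the right, B2 stands on C3 and Cl1 stands on C7. So C3-B2 forms, C7-Cl1 forms and B2-Cl1 breaks. C3-C7 is triple on the left and double on the right.

As drawn, from left to right, this step is a haloboration of an alkyne, boron and the halogen adding to one side over four centres.

How high does the saddle point stand above the separated molecules? How does that number move when I change the kind of energy? And how does it move at other levels on the same geometries?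

Here the level is ωB97M-V/def2-TZVP//B3LYP-D3(BJ)/def2-SVP in the gas phase, energies are told in electronic energy and a barrier is measured from the separated molecules, save where something else is named. In the calculation, the saddle point has a barrier that comes to 12.3 kcal/mol above the separated molecules, in electronic energy at ωB97M-V/def2-TZVP//B3LYP-D3(BJ)/def2-SVP in the gas phase.

Now I change the kind of energy, one term at a time. I add the zero-point term and reach a barrier that comes to 12.7 kcal/mol above the separated molecules, in electronic energy with zero-point energy at ωB97M-V/def2-TZVP//B3LYP-D3(BJ)/def2-SVP in the gas phase. As a shift, going from electronic energy to electronic energy with zero-point energy at B3LYP-D3(BJ)/def2-SVP in the gas phase moves the barrier, counted from the separated molecules, by 0.4 kcal/mol: the two values count as about the same. Enthalpy is next, with a barrier that comes to 12.5 kcal/mol above the separated molecules, in enthalpy at ωB97M-V/def2-TZVP//B3LYP-D3(BJ)/def2-SVP in the gas phase. Likewise, going from electronic energy to enthalpy at B3LYP-D3(BJ)/def2-SVP in the gas phase moves the barrier, counted from the separated molecules, by 0.2 kcal/mol: the two values count as about the same.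

The free energy of activation is the difference in free energy between the transition state and the reactants it forms from, the quantity that enters the rate constant in transition state theory. Here I get a barrier that comes to 24.3 kcal/mol above the separated molecules, in free energy (harmonic, 1 atm) at ωB97M-V/def2-TZVP//B3LYP-D3(BJ)/def2-SVP in the gas phase. As a shift, going from electronic energy to free energy (harmonic, 1 atm) at B3LYP-D3(BJ)/def2-SVP in the gas phase raises the barrier, counted from the separated molecules, by 12.0 kcal/mol.

Now the low modes. Their treatment gives a barrier that comes to 25.6 kcal/mol above the separated molecules, in free energy (low modes after Grimme, 1 atm) at ωB97M-V/def2-TZVP//B3LYP-D3(BJ)/def2-SVP in the gas phase. The standard state is the last term I change. The harmonic treatment then gives a barrier that comes to 22.4 kcal/mol above the separated molecules, in free energy (harmonic, 1 M) at ωB97M-V/def2-TZVP//B3LYP-D3(BJ)/def2-SVP in the gas phase. The low-mode treatment gives a barrier that comes to 23.7 kcal/mol above the separated molecules, in free energy (low modes after Grimme, 1 M) at ωB97M-V/def2-TZVP//B3LYP-D3(BJ)/def2-SVP in the gas phase.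

I go back to the bare electronic energy, keep the structures and change the level. With the saddle point and the minima on both sides kept as optimised at B3LYP-D3(BJ)/def2-SVP, the barrier in electronic energy above the separated molecules in the gas phase comes to 8.2 kcal/mol at B3LYP-D3(BJ)/def2-SVP, 5.4 kcal/mol at B3LYP-D3(BJ)/6-31G(d), 12.6 kcal/mol at M06-2X/6-311+G(d,p), 7.8 kcal/mol at PBE0-D3(BJ)/def2-TZVP and 12.3 kcal/mol at ωB97M-V/def2-TZVP. I compare each with the level of the geometry. In one case, from B3LYP-D3(BJ)/def2-SVP to B3LYP-D3(BJ)/6-31G(d)//B3LYP-D3(BJ)/def2-SVP the barrier, counted from the separated molecules, falls by 2.8 kcal/mol; both barriers are in electronic energy in the gas phase. In the next, from B3LYP-D3(BJ)/def2-SVP to M06-2X/6-311+G(d,p)//B3LYP-D3(BJ)/def2-SVP the barrier, counted from the separated molecules, rises by 4.4 kcal/mol; both barriers are in electronic energy in the gas phase. In the third, from B3LYP-D3(BJ)/def2-SVP to PBE0-D3(BJ)/def2-TZVP//B3LYP-D3(BJ)/def2-SVP the barrier, counted from the separated molecules, moves by 0.4 kcal/mol: the two values count as about the same; both barriers are in electronic energy in the gas phase.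

Now I surround the molecules with a continuum. In the first model I try, the barrier, counted from the separated molecules, falls by 3.1 kcal/mol on the way from the gas phase into a conductor-like polarizable continuum model of toluene, at B3LYP-D3(BJ)/def2-SVP, in electronic energy. In the second, the barrier, counted from the separated molecules, falls by 3.1 kcal/mol on the way from the gas phase into the SMD (solvation model based on density) continuum model of toluene, at B3LYP-D3(BJ)/def2-SVP, in electronic energy. In the third, the barrier, counted from the separated molecules, falls by 5.9 kcal/mol on the way from the gas phase into a conductor-like polarizable continuum model of acetonitrile, at B3LYP-D3(BJ)/def2-SVP, in electronic energy. In the fourth, the barrier, counted from the separated molecules, falls by 6.4 kcal/mol on the way from the gas phase into the SMD (solvation model based on density) continuum model of acetonitrile, at B3LYP-D3(BJ)/def2-SVP, in electronic energy.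

Where does the step lead? The path has a reaction energy of -17.1 kcal/mol between the minima at the two ends of the path, in electronic energy at B3LYP-D3(BJ)/def2-SVP in the gas phase. It ends on a reaction energy of -15.8 kcal/mol between the minima at the two ends of the path, in electronic energy at ωB97M-V/def2-TZVP//B3LYP-D3(BJ)/def2-SVP in the gas phase.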